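`c1ccc([C:3]#[N+:1][S-:5])cc1.c1coc([C:9]#[CH:8])c1>>c1ccc(-[c:3]2[n:1][s:5][cH:8][c:9]2-c2ccco2)cc1`

`c1ccc([C:3]#[N+:1][S-:5])cc1.C1CC1[C:9]#[CH:8]>>c1ccc(-[c:3]2[n:1][s:5][cH:8][c:9]2C2CC2)cc1`

The pair shown is made of two reactions of a single class: each time, from left to right as drawn, a 1,3-dipolar cycloaddition of a nitrile sulfide to an alkyne.

One change between the two: the group on C9, which is 2-furyl in the 2-furyl member and cyclopropyl in the cyclopropyl member. Left-hand side, in both members: two separate molecules. One is the nitrile sulfide, with a phenyl ring on C3, a triple bond drawn between C3 and N1, a positive formal charge on N1 and a negative one on S5. The other is a terminal alkyne, with a triple bond drawn between C9 and C8 and a hydrogen on C8. Right-hand side, in both members: one molecule, holding a new five-membered ring. Going round that ring, the atoms are C3, N1, S5, C8 and C9. Two bonds are new on this side, C3-C9 and S5-C8, and each joins an atom of the nitrile sulfide to an atom of the alkyne. No link between two atoms is gone as drawn. C3-N1 and C9-C8 are drawn triple on the left-hand side and as ring bonds on the right-hand side. The formal charges on N1 and S5 are gone from the right-hand side. The changed group is bonded directly to C9 on both sides, so it stands on an atom whose bonds change: an alkyne carbon on the left-hand side, a ring carbon between C3 and C8 on the right-hand side.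

Which member has the lower, that is the more negative, reaction energy is said only for differences above 1.0 kcal/mol; for both members the reaction energy is taken between the separate, relaxed molecules of the two sides, right-hand side less left-hand side; the four numbers rest on the structures optimised at B3LYP-D3(BJ)/def2-SVP; only the level changes; the reaction energies stay electronic and in the gas phase.

Taken at B3LYP-D3(BJ)/def2-SVP, the reaction energy is -78.7 kcal/mol in the 2-furyl member's case and -77.5 kcal/mol in the cyclopropyl member's, so that the 2-furyl member lies 1.2 kcal/mol lower.

At ωB97M-V/def2-TZVP, -86.4 kcal/mol is computed as the reaction energy of the 2-furyl member, -84.6 kcal/mol as that of the cyclopropyl member; the 2-furyl member's reaction energy is the lower of the two, by 1.8 kcal/mol.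

Subtracting the 2-furyl member's reaction energy from the cyclopropyl member's gives the energy of a formal exchange: the cyclopropyl member's reaction forwards, the 2-furyl member's backwards.

From B3LYP-D3(BJ)/def2-SVP to ωB97M-V/def2-TZVP, -7.7 kcal/mol is the shift of the 2-furyl member's reaction energy and -7.1 kcal/mol that of the cyclopropyl member's; the difference between the two changes by 0.6 kcal/mol, from +1.2 kcal/mol to +1.8 kcal/mol.

From 325 reactions of this class 434 pairs were formed and counted: a pair's difference changes by a median of 0.5 kcal/mol, against 6.5 kcal/mol for a reaction energy alone, both as sizes; in eight pairs out of ten the change is 1.1 kcal/mol or less; for the 229 pairs that can be ranked at B3LYP-D3(BJ)/def2-SVP, the ranking at ωB97M-V/def2-TZVP is the same in 199, reversed in 6 and too close to call in 24; the pairs counted for the class include this pair.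

If a further pair from the class is to be judged, carry the difference at B3LYP-D3(BJ)/def2-SVP over unchanged; eight times out of ten the difference at ωB97M-V/def2-TZVP lies within 1.1 kcal/mol of that; the ranking is kept in 199 of 229 ranked pairs; a difference changes by 0.5 kcal/mol in the median, a reaction energy on its own shifts by 6.5 kcal/mol: at least twice as much; the 1.1 kcal/mol reflects how the differences scatter, not how accurate either level is.

This pair: a change of 0.6 kcal/mol in the difference, within the 1.1 kcal/mol that covers eight pairs in ten; and the 2-furyl member keeps the lower reaction energy from B3LYP-D3(BJ)/def2-SVP to ωB97M-V/def2-TZVP.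

How often such an estimate holds was counted on some computed cases of the class; for further cases it may hold less often.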